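Question: for the addition of the aryl azide `[N-]=[N+]=Nc1ccc(C(F)(F)F)cc1` to the nitroalkene `C/C=C/[N+](=O)[O-]`, describe how the bonds change along the reaction path, where the transition state lies and how high the barrier is.

Answer. At the reactant end there are two separate molecules. The azide, with labels `FC(F)(F)c1ccc([N:5]=[N+:2]=[N-:8])cc1`, is a chain of three nitrogen atoms. N5 carries the aryl ring with its trifluoromethyl group, N2 stands in the middle with a formal positive charge, and N8 is the free end with a formal negative charge. The alkene, with labels `C/[CH:6]=[CH:9]/[N+](=O)[O-]`, has a double bond between C6 and C9. C6 bears the methyl group and C9 bears the nitro group. The product `C[C@H:6]1[N:5](c2ccc(C(F)(F)F)cc2)[N:2]=[N:8][C@@H:9]1[N+](=O)[O-]` is a ring of five atoms, in which N5 is joined to C6 and N8 to C9.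

The list of changes can be read off these drawings. N5-C6 forms and N8-C9 forms. C6-C9 drops to a single bond, and so does N5-N2. N2 remains in the middle of the nitrogen chain, now as a member of the ring.

Three things are open. Do the two new bonds change side by side or one after the other? Where on the path does the transition state come? How high is the barrier?

Two conventions are needed for the walk along the path. For the energies, barriers are counted from the complex of the two partners; unless something else is named they are given in electronic energy, in the gas phase, at B3LYP-D3(BJ)/def2-SVP. For the bonds, the bond orders are of Wiberg's kind, in the IAO basis and the charges are IAO charges.

The place to look near the start of the path is the pair of gaps between the ends of the azide and the two alkene carbons. The calculation finds that at 3% of the stretch of the path in which the bonds change the electronic energy at B3LYP-D3(BJ)/def2-SVP in the gas phase is 14.5 kcal/mol above the complex of the two partners, with N5-C6 at 2.47 Å (bond order 0.07), N8-C9 at 2.70 Å (0.04).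

The same two gaps are the thing to watch at the top of the profile, along with the bond orders across them. There, at 47% of that stretch the energy is 24.0 kcal/mol, with N5-C6 at 2.09 Å (bond order 0.35), N8-C9 at 2.17 Å (0.34).

This point is the saddle point itself: the transition state comes at 47% of the stretch of the path in which the bonds change. How do the two new bonds compare there? In the optimised structure, N5-C6 and N8-C9 are about equally far along at the transition state.

The height of the profile at this point is the barrier of the step, computed as a 24.0 kcal/mol barrier in electronic energy above the complex of the two partners at B3LYP-D3(BJ)/def2-SVP in the gas phase. A single-point energy on the same geometries yields a 26.9 kcal/mol barrier in electronic energy above the complex of the two partners at ωB97M-V/def2-TZVP//B3LYP-D3(BJ)/def2-SVP in the gas phase.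

What remains is the question of sequence over the whole path. On that, along the path N5-C6 and N8-C9 change together.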